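`N#CC[N:5]=[N+:3]=[N-:8].C1CC1[CH:7]=[CH2:9]`

I start with the ring. Five atoms take part: N5, N3 and N8 of the azide `N#CCN=[N+]=[N-]`, and C7 and C9 of the alkene `C=CC1CC1`. I read the labelled reaction, `N#CC[N:5]=[N+:3]=[N-:8].C1CC1[CH:7]=[CH2:9]>>N#CC[N:5]1[N:3]=[N:8][C@@H:7](C2CC2)[CH2:9]1`. N5-C9 forms. N8-C7 forms. C9-C7 drops to a single bond, and so does N5-N3. N5 carries the cyanomethyl group. C7 carries the cyclopropyl ring. The product `N#CCN1C[C@H](C2CC2)N=N1` holds the new ring, closed in the same step.

That is the step. Now the questions. How high is the saddle point? In which kind of energy? Counted from where? One saddle point, several numbers. I fix a convention before I quote anything: what follows is electronic energy at ωB97M-V/def2-TZVP on geometries from B3LYP-D3(BJ)/def2-SVP in the gas phase wherever nothing else is named, with each barrier counted from the separated molecules.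

I begin with the bare value. The computed climb is a barrier of 19.3 kcal/mol in electronic energy above the separated molecules at ωB97M-V/def2-TZVP//B3LYP-D3(BJ)/def2-SVP in the gas phase. I take this as my reference and change one thing at a time.

The vibrations of the resting molecules come next. With them I get a barrier of 20.3 kcal/mol in electronic energy with zero-point energy above the separated molecules at ωB97M-V/def2-TZVP//B3LYP-D3(BJ)/def2-SVP in the gas phase.

One rung further, the optimised structures yield a barrier of 19.8 kcal/mol in enthalpy above the separated molecules at ωB97M-V/def2-TZVP//B3LYP-D3(BJ)/def2-SVP in the gas phase. The enthalpy of activation is the heat content of the saddle point minus that of the starting point, thermal terms included. On the geometry level itself, going from electronic energy to enthalpy at B3LYP-D3(BJ)/def2-SVP in the gas phase moves the barrier, counted from the separated molecules, by 0.5 kcal/mol, which counts as about the same.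

Now free energy. What does this change do to the number? The harmonic treatment leads to a barrier of 32.7 kcal/mol in free energy (harmonic, 1 atm) above the separated molecules at ωB97M-V/def2-TZVP//B3LYP-D3(BJ)/def2-SVP in the gas phase. As a shift, going from electronic energy to free energy (harmonic, 1 atm) at B3LYP-D3(BJ)/def2-SVP in the gas phase raises the barrier, counted from the separated molecules, by 13.4 kcal/mol.

The low modes can be treated another way. Doing that, I arrive at a barrier of 33.5 kcal/mol in free energy (low modes after Grimme, 1 atm) above the separated molecules at ωB97M-V/def2-TZVP//B3LYP-D3(BJ)/def2-SVP in the gas phase.

The standard state is the last switch of this kind. I go back to the harmonic treatment and change the state alone. The result is a barrier of 30.8 kcal/mol in free energy (harmonic, 1 M) above the separated molecules at ωB97M-V/def2-TZVP//B3LYP-D3(BJ)/def2-SVP in the gas phase. With both changes in place the value is a barrier of 31.6 kcal/mol in free energy (low modes after Grimme, 1 M) above the separated molecules at ωB97M-V/def2-TZVP//B3LYP-D3(BJ)/def2-SVP in the gas phase.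

Kind of energy done. I move on to the starting point. The two molecules can meet on the way to the saddle point. What is the climb counted from there? In the calculation it is a barrier of 23.3 kcal/mol in electronic energy above the complex of the two partners at ωB97M-V/def2-TZVP//B3LYP-D3(BJ)/def2-SVP in the gas phase. The free energy from that same zero comes out as a barrier of 26.9 kcal/mol in free energy (harmonic, 1 atm) above the complex of the two partners at ωB97M-V/def2-TZVP//B3LYP-D3(BJ)/def2-SVP in the gas phase.

How far apart do the two zeros lie on the geometry level? There, counted from the complex of the two partners the barrier in electronic energy at B3LYP-D3(BJ)/def2-SVP in the gas phase is 5.1 kcal/mol higher than counted from the separated molecules. Keep basis-set superposition in mind: with a double-zeta basis, partners that sit close use each other's basis functions, so the complex and the saddle point both come out a few kcal/mol too low relative to the separated molecules.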